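Question: for the step `O=C(C(F)(F)F)/[CH:2]=[S+:3]/[O-:4].COC(=O)C[C:6]#[CH:8]>>COC(=O)C[C:6]1=[CH:8][O:4][S:3][C@@H:2]1C(=O)C(F)(F)F`, which bonds change, how far have they come at the transition state, and how high is the barrier?

The ring in which the bonds change holds five atoms: C2, S3, O4, C8 and C6. As drawn, from left to right, this step is a 1,3-dipolar cycloaddition of a sulfine (a thiocarbonyl oxide) to an alkyne. This sulfine has two forms, and this step starts from the one with the larger group on carbon across from the oxygen; its barrier and reaction energy count from that form alone. Partner A is `O=C(/[CH:2]=[S+:3]/[O-:4])C(F)(F)F`, which bears C2, S3 and O4, and partner B is `[CH:8]#[C:6]CC(=O)OC`, which bears C6 and C8.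

In partner A, C2 carries one hydrogen and a carbonyl group that ends in a trifluoromethyl group, and it is doubly bonded to S3. S3 bears the formal positive charge, and O4, singly bonded to S3, bears the formal negative charge. In partner B, C6 and C8 are joined by a triple bond. C8 is the terminal carbon with its hydrogen, and C6 carries a methylene group linked to a methyl ester. Two bonds form: C2-C6 closes the ring at the carbon end of partner A, and O4-C8 closes it at the oxygen end. C2-S3 drops to a single bond. C6-C8 is drawn triple in partner B and double in the product, and S3-O4 is drawn single on both sides.

How far has each new bond come at the transition state? Which partner gives electrons to the other? What does it cost to bend each partner into shape?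

The saddle point has lengths of 2.29 Å for C2-C6 and 2.00 Å for O4-C8 at the transition state. The finished ring has C2-C6 measuring 1.52 Å at the product end of the path and O4-C8 measuring 1.35 Å. The carbonyl group on C2 is s-trans at the saddle point, with its oxygen on the side of its bond to C2 away from the double bond C2-S3. Bond orders are Wiberg bond orders in the IAO basis and charges are IAO charges, at B3LYP-D3(BJ)/def2-SVP. The new bonds show a bond order of 0.31 for C2-C6 at the transition state and a bond order of 0.38 for O4-C8. The bonds present from the start show a bond order of 1.29 for C2-S3, a bond order of 2.43 for C6-C8 and a bond order of 1.16 for S3-O4.

How far along the way is that? C2-C6 stands at 31% of its change in bond order, and O4-C8 stands at 34% of its change in bond order. At the transition state, O4-C8 and C2-C6 are about equally far along. The two forming bonds have made 33% of their change in bond order on average at the transition state, and this is an early transition state. The path runs in one stage.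

Now the flow of electrons between the partners. The gap from the HOMO of partner B to the LUMO of partner A at B3LYP-D3(BJ)/def2-SVP, 3.5 eV, is smaller than the gap from the HOMO of partner A to the LUMO of partner B at B3LYP-D3(BJ)/def2-SVP, 8.3 eV. In the charges, partner B has given up 0.11 e of charge at the transition state, and partner A has taken up 0.11 e of charge at the transition state. On the terminal carbon of partner B the calculation has -0.22 e on C8 at the reactant end of the path and -0.10 e on C8 at the transition state.

How high is the barrier? The setting, unless another is named: electronic energy, ωB97M-V/def2-TZVP//B3LYP-D3(BJ)/def2-SVP, the gas phase, with a barrier measured from the separated molecules. One set of structures, the saddle point and the minima on both sides as optimised at B3LYP-D3(BJ)/def2-SVP, gives a barrier in electronic energy above the separated molecules in the gas phase of 7.4 kcal/mol at B3LYP-D3(BJ)/def2-SVP, 13.3 kcal/mol at M06-2X/6-311+G(d,p), 10.7 kcal/mol at M06-2X/6-31G(d), 18.0 kcal/mol at ωB97X-D/6-311+G(d,p) and 20.4 kcal/mol at ωB97M-V/def2-TZVP.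

What is the price of the bending, and what comes back from the contact of the partners? The 14.8 kcal/mol of electronic energy to distort partner A, the 11.4 kcal/mol of electronic energy to distort partner B and the electronic interaction energy of -18.8 kcal/mol between them add up to the barrier of 7.4 kcal/mol in electronic energy above the separated molecules at B3LYP-D3(BJ)/def2-SVP in the gas phase.

Where does the step end? The drawn product comes with a -55.2 kcal/mol reaction energy at ωB97M-V/def2-TZVP//B3LYP-D3(BJ)/def2-SVP in the gas phase, in electronic energy, between the separate, relaxed molecules of the two sides.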